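In `O=C1NC[C@@H]2[N:1]1[CH2:7]2>>O=C1NC[C@@H]2[NH+:1]1[CH-:7]2`, N1-H7 forms and C7-H7 breaks. In this step, as in every member of its class, a hydrogen-nitrogen bond forms and a carbon-hydrogen bond breaks; the members are steps that start from one molecule, all from two public data sets and recomputed here. The sorting looks at the changing bonds and at which of them share an atom, at nothing beyond in the molecule; the members hold up to 9 non-hydrogen atoms.

What is the reactant? It is a single neutral molecule of two fused rings, and the two rings share N1 and a carbon that bears one hydrogen. The five-membered ring runs from N1 through a carbonyl carbon, a nitrogen bearing a hydrogen and a methylene carbon to the shared carbon. The three-membered ring consists of N1, the shared carbon and C7.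

What sits at the reacting atoms? N1 has three bonds, to the carbonyl carbon, the shared carbon and C7, and it bears no hydrogen. C7 is a methylene carbon: it bears H7 and a second hydrogen, and it is bonded to N1 and the shared carbon. N1 and C7 are neighbours in the three-membered ring, so H7 passes between two bonded atoms.

What is new in the product? N1 now bears the former H7 and carries a formal positive charge. C7 bears one hydrogen and carries a formal negative charge.

Measured from the minimum at the reactant end of the path, the two barriers share one level, B3LYP-D3(BJ)/def2-SVP in the gas phase, which also gave geometries and harmonic frequencies; in this class one molecule passes through the saddle point. To the electronic barrier is added the change in zero-point energy, the energy that a molecule's vibrations keep even at absolute zero. -3.4 kcal/mol: that is the correction of this step, whose barrier is 66.9 kcal/mol in electronic energy and 63.5 kcal/mol with zero-point energy. 197 steps of the class are counted: their median correction is -3.7 kcal/mol, and four of five run from -4.3 kcal/mol to -3.2 kcal/mol; this step's correction lies inside that range. An estimate for a further step of the class: its electronic barrier with 3.7 kcal/mol taken off, give or take 0.6 kcal/mol; at least four counted steps in five bear that out. The rule's answer for this step is 63.2 kcal/mol, the calculated barrier 63.5 kcal/mol; they part by 0.3 kcal/mol: inside the margin.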